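The step as drawn is `O=C(c1ccc(C)cc1)N(C[CH:1]=[CH2:7])c1[c:8]c(-c2sc(C(=O)C)cc2)cc(c1)C(=O)O>>C(=O)(c1ccc(s1)-c1cc(C(O)=O)cc2[c:8]1[CH2:7][CH:1]CN2C(c1ccc(cc1)C)=O)C`. In the reactant, C8 is a carbon of the benzene ring that carries the unpaired electron and no hydrogen. One neighbour of C8 bears the amide nitrogen, and the other bears the thiophene ring with its acetyl group. A carboxyl group sits elsewhere on the same benzene ring. The nitrogen carries a methyl-substituted benzoyl group and the allyl group, whose terminal methylene C7 is double-bonded to C1. C7-C8 forms, and C7-C1 becomes single. In the product the unpaired electron sits on C1. As drawn, the step is a six-membered ring closure by an aryl radical onto an allyl group.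

The forecaster reasoned that an aryl radical of this kind was very reactive. It expected a strong carbon-carbon bond gained at the cost of a pi bond to release a lot of energy and so give an early transition state. The forecaster thought the short tether would force a somewhat awkward approach. It also expected the amide to restrict rotation, and it reasoned that freezing the allyl arm should add a further cost in free energy. It expected C7-C8 to be long at the transition state, and it thought the tether might tighten that bond slightly.

The alkene shows C7-C1 measuring 1.32 Å at the path's reactant end. The calculation then has C7-C8 of length 2.34 Å at the saddle, beside C7-C1 measuring 1.34 Å at the saddle. As for the forming bond, the forecast of 2.28 Å for C7-C8 ended up 0.06 Å too short. The new ring has a C7-C8 length of 1.51 Å in the path's last minimum and C7-C1 measuring 1.49 Å in the path's last minimum.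

Now the energies: barriers count from the minimum at the start of the path, in gas-phase free energy (Grimme's treatment of low modes, 1 atm and 298 K). Structures and energies were taken from OrbMol v2, a neural network potential. The closure comes with a barrier of 4.2 kcal/mol. The blind forecast of 8.0 kcal/mol for the barrier lay 3.8 kcal/mol too high. The step as a whole has a reaction energy of -37.7 kcal/mol, from the first minimum to the last. The path started from a single starting conformer. The potential stands in for ωB97M-V/def2-TZVPD.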